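Student: How high is the barrier of this step, and how much does that number depend on the level of theory?

Tutor: Start with the structures, before any energy. Here is the step as drawn: `CC(=O)/[CH:5]=[N+:4](/C)[O-:3].CCO[C:6](C)=[CH2:2]>>CCO[C@:6]1(C)[O:3][N:4](C)[C@@H:5](C(C)=O)[CH2:2]1`. On the left, C5 carries a hydrogen and an acetyl group and is double-bonded to N4. N4 carries a methyl group and the oxygen O3, with a formal plus charge on N4 and a formal minus charge on O3. In the other molecule, C6 carries a methyl group and an ethoxy group and is double-bonded to C2, a methylene end. On the right, C5-C2 and O3-C6 are new bonds, so two bonds form, and the product holds a ring of five atoms: O3, N4, C5, C2 and C6. C5-N4 drops to a single bond, and C2-C6 drops to a single bond. The step drawn here, read from left to right, is a 1,3-dipolar cycloaddition of a nitrone to an alkene.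

The saddle point of this step has an exo shape, with the acetyl carbonyl group s-trans to the reacting C5-N4 double bond, and it was optimised at B3LYP-D3(BJ)/def2-SVP, as were the minima on both sides. Endo and exo go by the alkene's methyl group here, and not by its ether group. How high does it stand above the two separate molecules? What separates the two sides of the reaction? And how far do those numbers differ from level to level?

What follows is electronic energy at B3LYP-D3(BJ)/def2-SVP in the gas phase, with each barrier counted from the separated molecules, wherever nothing else is named. The calculation gives a barrier that comes to 8.2 kcal/mol in electronic energy above the separated molecules at B3LYP-D3(BJ)/def2-SVP in the gas phase. Beside it stands a -31.5 kcal/mol reaction energy in electronic energy between the separate, relaxed molecules of the two sides at B3LYP-D3(BJ)/def2-SVP in the gas phase.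

Now keep those structures and take single points, one functional after another. The single point that swaps the basis set alone gives a barrier that comes to 8.1 kcal/mol in electronic energy above the separated molecules at B3LYP-D3(BJ)/6-31G(d)//B3LYP-D3(BJ)/def2-SVP in the gas phase. With it comes a -32.7 kcal/mol reaction energy in electronic energy between the separate, relaxed molecules of the two sides at B3LYP-D3(BJ)/6-31G(d)//B3LYP-D3(BJ)/def2-SVP in the gas phase. How far is that from the geometry's own level? Going from B3LYP-D3(BJ)/def2-SVP to B3LYP-D3(BJ)/6-31G(d)//B3LYP-D3(BJ)/def2-SVP, in electronic energy in the gas phase, moves the barrier, counted from the separated molecules, by 0.1 kcal/mol: the two values count as about the same.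

A second functional enters with the next single point, which gives a barrier that comes to 11.9 kcal/mol in electronic energy above the separated molecules at M06-2X/6-311+G(d,p)//B3LYP-D3(BJ)/def2-SVP in the gas phase. Its companion is a -37.8 kcal/mol reaction energy in electronic energy between the separate, relaxed molecules of the two sides at M06-2X/6-311+G(d,p)//B3LYP-D3(BJ)/def2-SVP in the gas phase. And the distance from the geometry's own level? Going from B3LYP-D3(BJ)/def2-SVP to M06-2X/6-311+G(d,p)//B3LYP-D3(BJ)/def2-SVP, in electronic energy in the gas phase, raises the barrier, counted from the separated molecules, by 3.7 kcal/mol.

That functional also appears with a second basis set, where the calculation yields a barrier that comes to 14.8 kcal/mol in electronic energy above the separated molecules at M06-2X/def2-TZVP//B3LYP-D3(BJ)/def2-SVP in the gas phase. Next to this stands a -35.0 kcal/mol reaction energy in electronic energy between the separate, relaxed molecules of the two sides at M06-2X/def2-TZVP//B3LYP-D3(BJ)/def2-SVP in the gas phase. What is the shift this time? Going from B3LYP-D3(BJ)/def2-SVP to M06-2X/def2-TZVP//B3LYP-D3(BJ)/def2-SVP, in electronic energy in the gas phase, raises the barrier, counted from the separated molecules, by 6.6 kcal/mol.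

A third functional remains, and its single point gives a barrier that comes to 13.1 kcal/mol in electronic energy above the separated molecules at ωB97X-D/6-311+G(d,p)//B3LYP-D3(BJ)/def2-SVP in the gas phase. The two sides of the reaction there have a -34.6 kcal/mol reaction energy in electronic energy between the separate, relaxed molecules of the two sides at ωB97X-D/6-311+G(d,p)//B3LYP-D3(BJ)/def2-SVP in the gas phase. And its shift? Going from B3LYP-D3(BJ)/def2-SVP to ωB97X-D/6-311+G(d,p)//B3LYP-D3(BJ)/def2-SVP, in electronic energy in the gas phase, raises the barrier, counted from the separated molecules, by 4.9 kcal/mol.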